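`[BH3-:6][NH3+:3].C/[CH:8]=[N:5]/c1ccc(F)cc1>>[BH2:6][NH2:3].C[CH2:8][NH:5]c1ccc(F)cc1`

`[BH3-:6][NH3+:3].C/[CH:8]=[N:5]/c1ccc(OC(F)(F)F)cc1>>[BH2:6][NH2:3].C[CH2:8][NH:5]c1ccc(OC(F)(F)F)cc1`

Taken from left to right as drawn, the one reaction is a transfer of two hydrogens from an amine borane to an imine and so is the other.

Common to the fluoro member and the trifluoromethoxy member is the amine borane on the left-hand side, in which B6 carries a formal negative charge and H6, while N3 carries a formal positive charge and H3. Its partner in each reaction is an imine: C8 bears a methyl group and is joined by a double bond to N5, and N5 bears a benzene ring. The right-hand side of each reaction holds two neutral molecules. One consists of B6 and N3, bonded to each other, with two hydrogens on each atom. The other is a secondary amine, with an ethyl group and the benzene ring on N5. The right-hand side has two bonds that the left-hand side lacks, H3-N5 and H6-C8. Two bonds of the left-hand side are gone, H3-N3 and B6-H6. C8-N5 drops to a single bond.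

The one group that is changed is the substituent on the benzene ring: a fluorine atom in the fluoro member, and a trifluoromethoxy group, joined through its oxygen, in the trifluoromethoxy member. It stands on no atom whose bonds change and on no neighbour of one: the ring lies between it and N5. In the imine on the left and the amine on the right alike, it occupies the ring carbon para to the carbon that bears N5.

Neither the kind of energy nor the level changes: each number is an electronic reaction energy at B3LYP-D3(BJ)/def2-SVP; two reaction energies within 1.0 kcal/mol of each other are too close to call; otherwise the more negative one is named as the lower; the structures of reactants and products were optimised once, in the gas phase, and both media use them; a reaction energy is, for both members, the difference between the separate, relaxed molecules of the two sides, left-hand side subtracted from right-hand side.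

The fluoro member's reaction energy in the gas phase amounts to -29.7 kcal/mol, the trifluoromethoxy member's to -30.9 kcal/mol: the trifluoromethoxy member is lower in reaction energy by 1.2 kcal/mol.

In a conductor-like polarizable continuum model of toluene the fluoro member shows a reaction energy of -23.9 kcal/mol, the trifluoromethoxy member one of -25.2 kcal/mol: the trifluoromethoxy member is lower in reaction energy by 1.3 kcal/mol.

On paper, the trifluoromethoxy member's reaction forwards and the fluoro member's backwards add up to an exchange, whose energy is the trifluoromethoxy member's reaction energy less the fluoro member's.

The shifts from the gas phase to the conductor-like model of toluene are +5.8 kcal/mol (the fluoro member) and +5.7 kcal/mol (the trifluoromethoxy member); the difference between the two changes by 0.1 kcal/mol, from -1.2 kcal/mol to -1.3 kcal/mol.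

The count for this class covers 151 pairs built from 125 reactions: 0.3 kcal/mol is the median size of a difference's change, 6.0 kcal/mol that of a reaction energy's shift; in eight pairs out of ten the change is 0.6 kcal/mol or less; a lower member can be named in the gas phase in 95 pairs: in the conductor-like model of toluene the same member is lower in 93, the other in none, and the call is too close in 2; this pair is part of that count.

Given a further pair from this class, carry the difference in the gas phase over unchanged; eight times out of ten the difference in the conductor-like model of toluene lies within 0.6 kcal/mol of that; of the 95 ranked pairs the ranking survives in 93; the 0.3 kcal/mol of a difference compares with 6.0 kcal/mol for a reaction energy on its own: at least double; the accuracy of the continuum model is not what these counts test.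

Carried over unchanged, this pair's difference would be off by 0.1 kcal/mol, within the 0.6 kcal/mol allowed; in the gas phase as in the conductor-like model of toluene, the lower reaction energy belongs to the trifluoromethoxy member.

How often such an estimate holds was counted on some computed cases of the class; for further cases it may hold less often.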